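`CC(C)(C)[C:2]#[N+:6][CH-:5][C:9](C)=[O:1]>>CC(C)(C)[c:2]1[o:1][c:9](C)[cH:5][n:6]1`

`C[C:9](=[O:1])[CH-:5][N+:6]#[C:2]C1OCCO1>>C[c:9]1[o:1][c:2](C2OCCO2)[n:6][cH:5]1`

The pair shown is made of two reactions of a single class: each time, from left to right as drawn, a ring closure of a C-acyl nitrile ylide to an oxazole.

The tert-butyl member and the 1,3-dioxolan-2-yl member share one reacting chain: C2, N6, C5, C9 and O1 are linked in that sequence, and a methyl group stands on C9. On the left-hand side each reactant is an open chain with a triple bond C2-N6, a positive formal charge on N6, a negative formal charge on C5, which bears one hydrogen, and a double bond C9-O1. On the right-hand side each product is a neutral oxazole, a five-membered ring. The formal charges are gone. The new bond C2-O1 forms and closes the ring of O1, C2, N6, C5 and C9. Written with localised bonds, that ring shows the remaining changes: C2-N6 drops to a double bond, C9-O1 drops to a single bond, and C5-C9 rises to a double bond. The changed group stands directly on C2, an atom whose bonds change, at the end of the triple bond on the left-hand side and on the ring atom between O1 and N6 on the right-hand side. In the tert-butyl member it is bound through its quaternary carbon. In the 1,3-dioxolan-2-yl member it is a five-membered ring with two oxygen atoms, bound through the carbon between those oxygens.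

Neither kind of energy has structures of its own: structures and harmonic frequencies are those of B3LYP-D3(BJ)/def2-SVP; both reaction energies are defined alike: the difference between the reactant and the product, each at its lowest located minimum, with the left-hand side subtracted; what is compared throughout is the reaction energy at B3LYP-D3(BJ)/def2-SVP in the gas phase; lower means more negative or less positive, and a lower member is named only where the two differ by more than 1.0 kcal/mol; zero-point correction means adding, for each molecule, the energy that its harmonic vibrations keep at absolute zero.

In electronic energy, -40.0 kcal/mol is computed as the reaction energy of the tert-butyl member, -38.9 kcal/mol as that of the 1,3-dioxolan-2-yl member; the two differ by 1.1 kcal/mol, with the tert-butyl member the lower.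

The tert-butyl member's reaction energy in the zero-point-corrected energy amounts to -37.6 kcal/mol, the 1,3-dioxolan-2-yl member's to -36.5 kcal/mol: a difference of 1.1 kcal/mol, and the tert-butyl member lies lower.

Subtracting the tert-butyl member's reaction energy from the 1,3-dioxolan-2-yl member's gives the energy of a formal exchange: the 1,3-dioxolan-2-yl member's reaction forwards, the tert-butyl member's backwards.

The tert-butyl member's reaction energy shifts by +2.4 kcal/mol between electronic energy and the zero-point-corrected energy; the 1,3-dioxolan-2-yl member's shifts by +2.4 kcal/mol; the difference is +1.1 kcal/mol both times: unchanged to the tenth.

In this class, where 40 pairs of 41 reactions are counted, a pair's difference changes by a median of 0.1 kcal/mol, against 2.4 kcal/mol for a reaction energy alone, both as sizes; in eight pairs out of ten the change is 0.2 kcal/mol or less; of 29 pairs with a lower member in electronic energy, that member is still the lower in the zero-point-corrected energy in 29, the other one in none, and the call is too close in none; this pair is one of the pairs counted for the class.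

If a further pair from the class is to be judged, the difference in the zero-point-corrected energy can be put equal to the one in electronic energy, a rule that is off by 0.2 kcal/mol or less eight times out of ten; in 29 of the 29 ranked pairs the lower member stays the same; single reaction energies are shifted at least twice as much, 2.4 kcal/mol against 0.1 kcal/mol in the median; what is measured is the change of the kind of energy, not the error of the harmonic treatment.

In this pair the difference is the same to the tenth at both settings, within the rule's 0.2 kcal/mol; the tert-butyl member stays the lower member, in electronic energy and in the zero-point-corrected energy.

How often such an estimate holds was counted on some computed cases of the class; for further cases it may hold less often.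

B3LYP-D3(BJ)/def2-SVP puts the electronic reaction energies too high: on the same geometries ωB97M-V/def2-TZVP gives -48.0 kcal/mol for the tert-butyl member and -47.0 kcal/mol for the 1,3-dioxolan-2-yl member.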